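Here is the step you are going to read. `[Pd+:2](<-[OH:4][B-:3](O)(O)[c:1]1cccs1)([c:5]1cccn2c(-c3ccnc(n3)NC3CCCC3)c(nc12)-c1ccc(OC)cc1)<-[P:6](C)(C)C>>[Pd:2]([c:5]1c2nc(-c3ccc(OC)cc3)c(-c3ccnc(NC4CCCC4)n3)n2ccc1)(<-[OH:4][B:3](O)O)([c:1]1cccs1)<-[P:6](C)(C)C` Structures and energies stem from the neural network potential OrbMol v2.

Begin at the far end, at the cyclopentyl ring on the amine nitrogen, and walk towards the metal. That nitrogen sits on a pyrimidine, and the pyrimidine sits on the imidazole half of a fused imidazopyridine, where a methoxyphenyl group occupies the neighbouring carbon. The pyridine half of the fused system reaches Pd2 through C5. What else sits on the metal? P6 belongs to trimethylphosphine. O4, a hydroxy oxygen, gives both electrons to Pd2 and also sits on B3, and B3 carries a negative charge, two further hydroxy groups and a thiophene ring. What happens here is a transmetalation from a bound boronate. And the thiophene? At the start C1 is bound to B3 and already reaches the fourth site on Pd2. Pd2-C1 forms and C1-B3 breaks. This is one step of the cycle, from a complex taken as already formed.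

The forecaster saw only the drawing and read the start as a tight ion pair inside a single molecule, a cationic palladium centre held against an anionic boronate. Much of the reorganisation looked done already to the forecaster, with no ligand having to leave and no vacant site having to open. The thienyl ring seemed electron rich, its ipso carbon a good nucleophile, and the tetrahedral boron seemed to push electron density into C1-B3, which together promised an easy transfer whose cost lay mostly in tilting the ring and stretching that bond. The forecaster then reasoned that the step removed the charge separation, with palladium gaining a true covalent carbon ligand and boron turning neutral and planar, and judged it clearly downhill. The gain seemed limited somewhat, as the boric acid stayed only weakly held through O4, across from the strongly donating C5. A downhill step with an easy climb suggested a fairly early saddle point, though the forecaster held that the bond to palladium had to be well developed there already.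

The potential was built to copy ωB97M-V in def2-TZVPD. Which atoms face each other on the metal? At the saddle point C1 stands opposite P6, and O4 opposite C5. How does the forming bond travel? Pd2-C1 is 2.30 Å at the start, 2.14 Å at the saddle and 2.04 Å at the end. And the forecast for it? For the forming bond at the transition state the forecast came to 2.27 Å, 0.13 Å too long. What about the bond to boron? C1-B3 is 1.66 Å at the start and 2.02 Å at the saddle. Did the forecast hold there? The guess of 1.82 Å for the breaking bond at the saddle point ended up 0.20 Å too short. What happens at the boron centre itself? At the transition state the total of the angles between the oxygens at B3 comes to 343°; it is 331° at the start and 360° at the end. B3-O4 passes from 1.55 Å at the start to 1.47 Å at the saddle and to 1.40 Å at the end. How does the ring through Pd2, O4, B3 and C1 open up? At the transition state the angle C1-Pd2-O4 comes to 80°; it is 70° at the start and 87° at the end. How straight does the line through the metal stay? At the start the angle C5-Pd2-O4 is 176°, at the transition state 173°, at the end 175°.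

Now turn to the energy. Barriers start from the starting minimum, in gas-phase electronic energy. The step climbs over a barrier of 9.1 kcal/mol. The barrier belongs to one initial conformer. Set against the forecast, the guess for the barrier, 9.0 kcal/mol, proved 0.1 kcal/mol too low. The end minimum then faces a return barrier of 11.1 kcal/mol. Where does the step finish? The end lies 2.0 kcal/mol below the start. The guess of -19.0 kcal/mol for the end minus the start ended up 17.0 kcal/mol too low.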